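`[BH3-:4][NH3+:8].Fc1c(F)c(F)c(C[CH:3]=[O:5])c(F)c1F`

Boron B4 carries three hydrogens, H4 among them, and is bonded to nitrogen N8, which also carries three hydrogens, H8 among them. As drawn, boron bears the formal negative charge and nitrogen the formal positive one. The aldehyde carbon C3 bears one hydrogen and is double-bonded to O5. C3 is also joined to a methylene group, and that carbon is joined to a ring of six carbons carrying five fluorines.

As drawn, from left to right, this step is a transfer of two hydrogens from an amine borane to a carbonyl group.

Partner A is `[BH3-:4][NH3+:8]`, which bears B4, H4, H8 and N8, and partner B is `[O:5]=[CH:3]Cc1c(F)c(F)c(F)c(F)c1F`, which bears C3 and O5.

Which bonds have to change? Two bonds must form, H4-C3 and H8-O5, and two must break, B4-H4 and H8-N8. C3-O5 drops to a single bond.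

What might one foresee from these structures alone? The forecaster reasoned that the movement of H4 would govern the step. It argued, mistakenly, that boron would be a poor hydride donor until the carbonyl had accepted substantial negative charge; in fact the B-H bonds are hydridic from the start, and the carbonyl gains that charge by accepting the hydride. On the forecaster's premise, B4-H4 should be clearly stretched at the transition state. The forecaster thought that O5 would become strongly basic only once the hydride had arrived. H8-N8 should therefore be only modestly elongated. The forecaster concluded that B4-H4 would be further along than H8-N8. The forecaster reasoned that the five fluorines would make C3 more electrophilic. It expected this to lower the barrier somewhat.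

What does the saddle point look like? The optimised structure has a single imaginary frequency of 692i cm-1, and it shows lengths of 1.38 Å for H8-O5 and 1.42 Å for H4-C3 and 1.14 Å for H8-N8 and 1.36 Å for B4-H4 at the transition state. The two breaking bonds start from H8-N8 measuring 1.03 Å at the reactant end of the path and B4-H4 measuring 1.23 Å. For the bond that nitrogen gives up, the blind forecast of 1.13 Å for H8-N8 at the transition state is 0.01 Å shorter than the calculated value and counts as a hit. The forecast of 1.35 Å for B4-H4 is 0.01 Å shorter than the calculated value and counts as a hit.

Bond orders are Wiberg bond orders in the IAO basis and charges are IAO charges, at B3LYP-D3(BJ)/def2-SVP. How far has each bond come by the transition state? On the side of the departing hydrogens, B4-H4 stands at 45% of its change in bond order at the transition state, and H8-N8 stands at 27% of its change in bond order. The blind forecast that B4-H4 would be further along than H8-N8 at the transition state holds: at the transition state, B4-H4 is further along than H8-N8. On the receiving side, H4-C3 stands at 42% of its change in bond order at the transition state, and H8-O5 stands at 27% of its change in bond order. For the hydrogen moving between nitrogen and oxygen, along the path H8-O5 and H8-N8 change together. For the hydrogen moving between boron and carbon, at the transition state, B4-H4 and H4-C3 are about equally far along.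

Where on the path does this point lie? On average the four forming and breaking bonds stand at 35% of their change in bond order at the transition state, and the transition state is early. Along the path the bonds change in one stage. Between the heavy atoms, the saddle point has a bond order of 1.42 for C3-O5 at the transition state and a bond order of 0.91 for B4-N8.

Which pair of frontier orbitals lies closer? The gap from the HOMO of partner B to the LUMO of partner A at B3LYP-D3(BJ)/def2-SVP, 7.5 eV, is larger than the gap from the HOMO of partner A to the LUMO of partner B at B3LYP-D3(BJ)/def2-SVP, 5.9 eV.

What does it cost to bend each partner into its transition-state shape? Unless something else is named, an energy here is an electronic energy at ωB97M-V/def2-TZVP on geometries from B3LYP-D3(BJ)/def2-SVP in the gas phase, and a barrier is counted from the complex of the two partners. The electronic distortion energy of partner B at B3LYP-D3(BJ)/def2-SVP in the gas phase, 15.1 kcal/mol, is smaller than that of partner A, 17.7 kcal/mol. Against this cost stands an electronic interaction energy of -34.7 kcal/mol between the two distorted partners at the transition state at B3LYP-D3(BJ)/def2-SVP in the gas phase.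

How high is the climb? The calculation gives a barrier of 12.6 kcal/mol in electronic energy above the complex of the two partners at ωB97M-V/def2-TZVP//B3LYP-D3(BJ)/def2-SVP in the gas phase. The blind forecast of 20.0 kcal/mol for the barrier in electronic energy above the complex of the two partners at ωB97M-V/def2-TZVP//B3LYP-D3(BJ)/def2-SVP in the gas phase lies 7.4 kcal/mol over the calculated value.

Where does the step end? Its last number is a -21.4 kcal/mol reaction energy in electronic energy between the minima at the two ends of the path at ωB97M-V/def2-TZVP//B3LYP-D3(BJ)/def2-SVP in the gas phase.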